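`ClC(Cl)(Cl)[C:9](=[NH:4])[O:1][CH2:8]/[CH:2]=[CH:5]/C1OCCO1`

The question is how far the barrier of this step differs from level to level while the saddle point and the minima stay as optimised at one level.

The ring in which the bonds change runs through N4, C9, O1, C8, C2 and C5, six atoms at the saddle point, in a chair, and the step as drawn is `ClC(Cl)(Cl)[C:9](=[NH:4])[O:1][CH2:8]/[CH:2]=[CH:5]/C1OCCO1>>ClC(Cl)(Cl)[C:9]([NH:4][C@H:5](C1OCCO1)[CH:2]=[CH2:8])=[O:1]`. Reading the two sides, N4-C5 forms and O1-C8 breaks. C9-O1 gains double-bond character and C8-C2 rises to a double bond, while N4-C9 drops to a single bond and C2-C5 drops to a single bond. The trichloromethyl group stays on C9, and the five-membered ring with its two oxygen atoms stays on C5. As drawn, from left to right, this step is a [3,3]-sigmatropic rearrangement of an allylic imidate to an amide (the Overman type).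

The saddle point and the minima on its two sides were optimised at B3LYP-D3(BJ)/def2-SVP, and each other level is a single point on those geometries. What does going to each other level do to the barrier, and in which direction? What barrier stands at each level, and what reaction energy? Unless something else is named, an energy here is an electronic energy at B3LYP-D3(BJ)/def2-SVP in the gas phase, and a barrier is counted from the reactant at its lowest located minimum.

Take the change of basis set first, as computed: in electronic energy in the gas phase, the change from B3LYP-D3(BJ)/def2-SVP to B3LYP-D3(BJ)/def2-TZVP//B3LYP-D3(BJ)/def2-SVP moves the barrier, counted from the reactant at its lowest located minimum, by 0.2 kcal/mol, which counts as about the same. For a second functional, the calculation has this: in electronic energy in the gas phase, the change from B3LYP-D3(BJ)/def2-SVP to M06-2X/def2-TZVP//B3LYP-D3(BJ)/def2-SVP raises the barrier, counted from the reactant at its lowest located minimum, by 8.0 kcal/mol. A third functional comes next, and in electronic energy in the gas phase, the change from B3LYP-D3(BJ)/def2-SVP to PBE0-D3(BJ)/def2-TZVP//B3LYP-D3(BJ)/def2-SVP raises the barrier, counted from the reactant at its lowest located minimum, by 3.9 kcal/mol. For the fourth, in electronic energy in the gas phase, the change from B3LYP-D3(BJ)/def2-SVP to ωB97M-V/def2-TZVP//B3LYP-D3(BJ)/def2-SVP raises the barrier, counted from the reactant at its lowest located minimum, by 6.5 kcal/mol.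

As for the barriers themselves, in the calculation, with the saddle point and the minima on both sides kept as optimised at B3LYP-D3(BJ)/def2-SVP, the barrier in electronic energy above the reactant at its lowest located minimum in the gas phase comes to 27.0 kcal/mol at B3LYP-D3(BJ)/def2-SVP, 27.2 kcal/mol at B3LYP-D3(BJ)/def2-TZVP, 35.0 kcal/mol at M06-2X/def2-TZVP, 30.9 kcal/mol at PBE0-D3(BJ)/def2-TZVP and 33.5 kcal/mol at ωB97M-V/def2-TZVP.

Now the reaction energies, in the same order of levels. For the level of the geometries, the calculation arrives at a reaction energy of -21.8 kcal/mol at B3LYP-D3(BJ)/def2-SVP in the gas phase, in electronic energy, between the reactant and the product, each at its lowest located minimum. The change of basis set brings a reaction energy of -19.4 kcal/mol at B3LYP-D3(BJ)/def2-TZVP//B3LYP-D3(BJ)/def2-SVP in the gas phase, in electronic energy, between the reactant and the product, each at its lowest located minimum. Then comes a reaction energy of -18.6 kcal/mol at M06-2X/def2-TZVP//B3LYP-D3(BJ)/def2-SVP in the gas phase, in electronic energy, between the reactant and the product, each at its lowest located minimum, and next a reaction energy of -20.2 kcal/mol at PBE0-D3(BJ)/def2-TZVP//B3LYP-D3(BJ)/def2-SVP in the gas phase, in electronic energy, between the reactant and the product, each at its lowest located minimum. The last entry is a reaction energy of -19.4 kcal/mol at ωB97M-V/def2-TZVP//B3LYP-D3(BJ)/def2-SVP in the gas phase, in electronic energy, between the reactant and the product, each at its lowest located minimum.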